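`O=c1o[cH:3][cH:7][cH:5][c:1]1C(F)(F)F.FC(F)(F)[C:9]#[CH:6]`

In the ring of the first partner, C1 carries a trifluoromethyl group and stands next to the carbonyl carbon, while C3 carries one hydrogen and is bonded to the ring oxygen. C5 and C7 lie between these two atoms. In the alkyne, C9 carries a second trifluoromethyl group and C6 carries a hydrogen. The step as drawn is `O=c1o[cH:3][cH:7][cH:5][c:1]1C(F)(F)F.FC(F)(F)[C:9]#[CH:6]>>O=C1O[C@H:3]2[CH:7]=[CH:5][C@:1]1(C(F)(F)F)[CH:6]=[C:9]2C(F)(F)F`. As drawn, from left to right, this step is a Diels-Alder reaction of a 2-pyrone with an alkyne. Two bonds form, C1-C6 and C3-C9. As drawn, C1-C5 drops to a single bond, C7-C3 drops to a single bond, C6-C9 drops from a triple to a double bond, and C5-C7 rises to a double bond.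

The forecaster reasoned that both partners were deactivated, each bearing a trifluoromethyl group. It expected such a pair to lack any donor-acceptor complementarity that could lower the barrier, and it expected the ring to give up some stabilisation of its own. Both points should raise the barrier above that of an activated pair. The forecaster expected the two new bonds to close in one stage, through one transition state. C1 would become a quaternary carbon beside the carbonyl and its own trifluoromethyl group, and C6 would meet it as the electron-poor end of the alkyne; that approach should be disfavoured. The forecaster mistook C3 for the electron-richer end of the diene because of the ring oxygen, which in fact donates towards the far end, C1; it also reasoned that the trifluoromethyl group should make C9 electrophilic. The forecaster concluded that C3-C9 would change before C1-C6. The forecaster reasoned that both partners would need to move substantially to reach the transition state, so that point should lie in the central region of the path.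

The level is B3LYP-D3(BJ)/def2-SVP in the gas phase and the energies are given in electronic energy, unless something else is named; a barrier is counted from the complex of the two partners. By bond order is meant the Wiberg bond order in the IAO basis. C1-C6 and C3-C9 are the bonds to look at: at 3% of the stretch of the path in which the bonds change the electronic energy at B3LYP-D3(BJ)/def2-SVP in the gas phase is 12.8 kcal/mol above the complex of the two partners, with C1-C6 at 2.63 Å (bond order 0.05), C3-C9 at 2.64 Å (0.05).

Where does the transition state lie? The transition state lies at 42% of the stretch of the path in which the bonds change. The blind forecast that the transition state would be central does not hold: the two forming bonds have made 33% of their change in bond order at the transition state, on average: by that measure (under 40% early, over 60% late) it is early; where it lies on the way, in per cent of the stretch, is another measure.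

How high is that saddle point? One evaluation gives a barrier of 25.0 kcal/mol in electronic energy above the complex of the two partners at ωB97M-V/def2-TZVP//B3LYP-D3(BJ)/def2-SVP in the gas phase. The path itself has a barrier of 22.7 kcal/mol in electronic energy above the complex of the two partners at B3LYP-D3(BJ)/def2-SVP in the gas phase. The blind forecast of 27.0 kcal/mol for the barrier in electronic energy above the complex of the two partners at B3LYP-D3(BJ)/def2-SVP in the gas phase was 4.3 kcal/mol too high.

In what sequence do C3-C9 and C1-C6 change? C3-C9 is half changed at 52% of the stretch of the path in which the bonds change, and C1-C6 is half changed at 55% of that stretch. The blind forecast that C3-C9 would change before C1-C6 along the path stays open: the calculation does not settle it. As for the profile, the forecast that the path would run in one stage holds: the path runs in one stage.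

For C1-C6 and C3-C9 once more, at 98% of the stretch of the path in which the bonds change the electronic energy at B3LYP-D3(BJ)/def2-SVP in the gas phase is 18.2 kcal/mol below the complex of the two partners, with C1-C6 at 1.69 Å (bond order 0.90), C3-C9 at 1.57 Å (0.94). At 98% of that stretch the path is not yet at its end: the energy there lies 17.2 kcal/mol above the minimum at the product end of the path. The calculation closes with a reaction energy in electronic energy between the minima at the two ends of the path at B3LYP-D3(BJ)/def2-SVP in the gas phase that comes to -35.4 kcal/mol.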